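The question is which bonds change in the step below, and what barrier the calculation gives for it.

The silicon of the reactant `C[SiH:9](C)[CH2:4][C:1](C(F)F)=[O:7]`, Si9, bears two methyl groups and one hydrogen, and its fourth bond runs to the methylene carbon C4. C4 bears two hydrogens and is joined by a single bond to the carbonyl carbon C1. C1 bears a difluoromethyl group, whose carbon carries two fluorines and one hydrogen, and a double bond to the oxygen O7, which has no other partner. The molecule is an open-chain ketone with the silyl group on the carbon next to the carbonyl carbon, and no atom carries a formal charge. The product is `C[SiH:9](C)[O:7][C:1](C(F)F)=[CH2:4]`, an isomer of the reactant. As drawn, from left to right, this step is a 1,3-shift of a silyl group from carbon to oxygen.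

The four reacting atoms lie along the chain Si9, C4, C1, O7, with the silicon and the oxygen at its two ends and not bonded to each other in the reactant. As drawn, one bond forms, one breaks, and two change in order. Si9-C4 breaks and Si9-O7 forms, so O7 now bears the silicon as well as C1. C4-C1 rises to a double bond, which leaves C4 a methylene end with its two hydrogens and no bond to silicon. C1-O7 drops to a single bond, and C1 keeps its difluoromethyl group. The two methyl groups and the hydrogen stay on Si9, and the product is again an open chain with no formal charge.

On geometries from B3LYP-D3(BJ)/def2-SVP throughout: electronic energies in the gas phase, with barriers from the reactant at its lowest located minimum. The barrier of this step: 33.8 kcal/mol at M06-2X/def2-TZVP; 33.3 kcal/mol at ωB97M-V/def2-TZVP; the move, -0.5 kcal/mol. For that change the class's median is -0.6 kcal/mol over 135 steps computed alike; eight of ten lie between -1.0 kcal/mol and -0.4 kcal/mol; this step lies inside that span. In eight of ten or more of these steps the class's median, added to the barrier at M06-2X/def2-TZVP, gave the barrier at ωB97M-V/def2-TZVP to within 0.4 kcal/mol: on a next step of the class computed alike allow for that much. This step's own sum, 33.2 kcal/mol, misses its barrier at ωB97M-V/def2-TZVP by 0.1 kcal/mol: within the allowance; without the median added the miss is 0.5 kcal/mol; this step is itself among the 135 steps counted.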